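`CO[C:9]([O:7][CH2:8][C:3](C1CC1)=[CH2:4])=[S:1]>>CO[C:9](=[O:7])[S:1][CH2:4][C:3](C1CC1)=[CH2:8]`

`CO[C:9]([O:7][CH2:8][C:3](c1ccccc1)=[CH2:4])=[S:1]>>CO[C:9](=[O:7])[S:1][CH2:4][C:3](c1ccccc1)=[CH2:8]`

The two reactions shown share their class: either one, taken from left to right as drawn, is a [3,3] rearrangement of an O-allylic thiono compound to the S-allylic thiolo compound, drawn as one step.

One group separates the two structures: the cyclopropyl member has a three-membered carbon ring on C3, and the phenyl member has a phenyl ring there. On the left-hand side of each reaction stands the thiono compound. C9 carries S1 through a double bond and O7 through a single bond, O7 is bonded to the methylene C8, C8 is bonded to C3, and C3 has the terminal methylene C4 as its double-bond partner. On the right-hand side stands the thiolo compound, with S1 bonded to C4 and C8 as the terminal methylene. For both members, the right-hand side has the new bond S1-C4, and O7-C8 is lost. C9-O7 rises to a double bond, and S1-C9 drops to a single bond. C8-C3 rises to a double bond, and C3-C4 drops to a single bond. On each side the changed group sits directly on C3, an atom whose bonds change, and C3 stands between C4 and C8. The atoms S1, O7 and C9 lie further off.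

Lower means further towards the negative; at 1.0 kcal/mol or less apart, two reaction energies are too close to call; right-hand side less left-hand side, taken between the reactant and the product, each at its lowest located minimum: that is either member's reaction energy; the structures of reactants and products were optimised once, at B3LYP-D3(BJ)/def2-SVP, and both levels use them; gas phase and electronic energy are common to the four reaction energies.

For the reaction energy at B3LYP/def2-SVP the calculation returns -12.8 kcal/mol for the cyclopropyl member and -14.5 kcal/mol for the phenyl member, so that the phenyl member lies 1.7 kcal/mol lower.

At B3LYP-D3(BJ)/def2-SVP the cyclopropyl member shows a reaction energy of -15.1 kcal/mol, the phenyl member one of -15.0 kcal/mol; with a difference of 0.1 kcal/mol no lower member is named.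

The difference, the phenyl member's reaction energy less the cyclopropyl member's, is itself a reaction energy: that of a formal exchange, the phenyl member's reaction run forwards and the cyclopropyl member's run backwards.

Putting B3LYP-D3(BJ)/def2-SVP in place of B3LYP/def2-SVP shifts the cyclopropyl member's reaction energy by -2.3 kcal/mol and the phenyl member's by -0.5 kcal/mol; the difference between the two changes by 1.8 kcal/mol, from -1.7 kcal/mol to +0.1 kcal/mol.

In this class, where 143 pairs of 121 reactions are counted, the median sizes are 1.0 kcal/mol for the shift of a reaction energy and 1.1 kcal/mol for the change of a difference; in eight pairs out of ten the change stays at 2.0 kcal/mol or less; for the 73 pairs that can be ranked at B3LYP/def2-SVP, the ranking at B3LYP-D3(BJ)/def2-SVP is the same in 40, reversed in 3 and too close to call in 30; that count includes this pair.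

In the case of one more pair from this class, the difference at B3LYP/def2-SVP is kept as the estimate at B3LYP-D3(BJ)/def2-SVP, with 2.0 kcal/mol either way covering eight cases out of ten; the ranking is kept in 40 of 73 ranked pairs; here the difference is no steadier than a single reaction energy, whose median shift is 1.0 kcal/mol against 1.1 kcal/mol; the accuracy of either level is not what these counts test.

In this pair the difference changes by 1.8 kcal/mol, within the rule's 2.0 kcal/mol; the phenyl member lies lower at B3LYP/def2-SVP, while at B3LYP-D3(BJ)/def2-SVP no lower member can be named.

How often such an estimate holds was counted on some computed cases of the class; for further cases it may hold less often.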